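`CO[C@H:9]1[CH:1]=[C:4](C(=O)N(C)C)[C:5]1=O>>CO/[CH:9]=[CH:1]/[C:4](C(=O)N(C)C)=[C:5]=O` and `CO[C@@H:9]1[CH:1]=[C:4](c2ccccn2)[C:5]1=O>>CO/[CH:9]=[CH:1]/[C:4](c1ccccn1)=[C:5]=O`.

Read from left to right, both reactions drawn here are of one class: each is an electrocyclic ring opening of a cyclobutenone to a vinylketene.

Same in both: the four-membered ring of C9, C1, C4 and C5, with a ketone carbonyl on C5, a methoxy group and a hydrogen on C9, a hydrogen on C1, and the ring double bond C1-C4. The bond changes are the same too, so I note them once. C5-C9 breaks, and that opens the ring. No new sigma bond forms as drawn. C1-C9 rises to a double bond, C5-C4 rises to a double bond, and C4-C1 drops to a single bond.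

Naming them for later: the reaction drawn first is the dimethylcarbamoyl member, the one drawn second the 2-pyridyl member. The one thing changed is the group on C4. In the dimethylcarbamoyl member, C4 carries an amide carbonyl carbon whose nitrogen bears two methyl groups. In the 2-pyridyl member, C4 carries a pyridine ring through the carbon next to the ring nitrogen. Either way the varied group stands directly on C4, a ring atom bonded to C5, which is one end of the bond that breaks.

The products are open-chain vinylketenes: C4, C5 and the oxygen make up the ketene unit, the varied group stays on C4, and the methoxy group and C4 are drawn trans across C9-C1.

The two barriers have the same kind of zero: the reactant at its lowest located minimum; both media use one set of geometries, optimised in the gas phase; every barrier below is an electronic energy at B3LYP-D3(BJ)/def2-SVP; which barrier is the lower is said only for gaps over 1.0 kcal/mol.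

The barriers in the gas phase are 20.2 kcal/mol for the dimethylcarbamoyl member and 20.9 kcal/mol for the 2-pyridyl member, a gap of 0.7 kcal/mol: too close to call.

The dimethylcarbamoyl member's barrier stands at 19.7 kcal/mol and the 2-pyridyl member's at 20.9 kcal/mol in a conductor-like polarizable continuum model of toluene: the two lie 1.2 kcal/mol apart, and the dimethylcarbamoyl member has the lower barrier.

The barriers move by -0.5 kcal/mol for the dimethylcarbamoyl member and by 0.0 kcal/mol for the 2-pyridyl member between the gas phase and the conductor-like model of toluene; the gap, the 2-pyridyl member's barrier less the dimethylcarbamoyl member's, goes from +0.7 kcal/mol to +1.2 kcal/mol: a move of 0.5 kcal/mol.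

Across 350 counted pairs of 307 reactions in this class, by size, the median move is 0.8 kcal/mol for a barrier and 0.2 kcal/mol for a gap, and eight gaps of ten move by 0.4 kcal/mol or less; among the 237 pairs with a called gap in the gas phase the order is the same in the conductor-like model of toluene for 224, the other way round for none and too close to call for 13; this pair is one of those counted.

With a further pair of the class in view, take the gap in the gas phase as the estimate of the gap in the conductor-like model of toluene, usually to within 0.4 kcal/mol; a single barrier is another matter: its median move, 0.8 kcal/mol, is at least twice the gap's, 0.2 kcal/mol; none of these numbers says how accurate the continuum model is.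

Here the gap moves by 0.5 kcal/mol, which is beyond the allowance of 0.4 kcal/mol; too close to call in the gas phase, the pair's order is called in the conductor-like model of toluene: the dimethylcarbamoyl member has the lower barrier.

How often such an estimate holds was counted on some computed cases of the class; for further cases it may hold less often.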